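`C[c:2]1[n:8][n:3](-c2cccc(-c3ccncc3)c2)[c:1](=O)[o:9]1`

Exam question: what does "the barrier" of the step below mean, and which numbers can stand for it?

The reactant is built on a five-membered ring. Its ring atoms are C2, N8, N3, C1 and O9. C2 bears a methyl group and is bonded to both N8 and O9. N3 bears a phenyl ring, which carries a pyridine ring at its meta position. C1 stands between N3 and O9 and carries the carbonyl oxygen outside the ring.

The reaction as drawn is `C[c:2]1[n:8][n:3](-c2cccc(-c3ccncc3)c2)[c:1](=O)[o:9]1>>C[C:2]#[N+:8][N-:3]c1cccc(-c2ccncc2)c1.O=[C:1]=[O:9]`. The step drawn here, read from left to right, is a loss of carbon dioxide from a 1,3,4-oxadiazol-2(3H)-one to a nitrile imine.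

Two bonds break, C2-O9 and N3-C1. On the right, C2 and N8 share a triple bond, N8 bears a formal positive charge and N3 a formal negative charge. C1 and O9 stand in the small product, `O=C=O`, and the methyl group and the aryl group stay in `CC#[N+][N-]c1cccc(-c2ccncc2)c1`.

Three questions are open. How high does the saddle point between these two ends lie? From which starting point is that height counted? And what becomes of the number when the level of theory is changed on the same geometries, or when a continuum medium enters?

The level is ωB97M-V/def2-TZVP//B3LYP-D3(BJ)/def2-SVP in the gas phase and the energies are given in electronic energy, unless something else is named; a barrier is counted from the reactant at its lowest located minimum. The calculation finds a barrier of 59.2 kcal/mol in electronic energy above the reactant at its lowest located minimum at ωB97M-V/def2-TZVP//B3LYP-D3(BJ)/def2-SVP in the gas phase.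

Now the starting point. The reactant here is one molecule. The minimum at the reactant end of the path is a starting point of its own. From that start comes a barrier of 59.2 kcal/mol in electronic energy above the minimum at the reactant end of the path at ωB97M-V/def2-TZVP//B3LYP-D3(BJ)/def2-SVP in the gas phase.

What does the level of theory do to the number? With the saddle point and the minima on both sides kept as optimised at B3LYP-D3(BJ)/def2-SVP, the barrier in electronic energy above the reactant at its lowest located minimum in the gas phase comes to 53.8 kcal/mol at B3LYP-D3(BJ)/def2-SVP, 55.0 kcal/mol at B3LYP-D3(BJ)/6-31G(d), 59.8 kcal/mol at PBE0-D3(BJ)/def2-SVP, 57.1 kcal/mol at ωB97X-D/6-311+G(d,p) and 59.2 kcal/mol at ωB97M-V/def2-TZVP.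

Each of these can be set against the level of the geometries. With the functional kept, in electronic energy in the gas phase, the change from B3LYP-D3(BJ)/def2-SVP to B3LYP-D3(BJ)/6-31G(d)//B3LYP-D3(BJ)/def2-SVP raises the barrier, counted from the reactant at its lowest located minimum, by 1.2 kcal/mol. With a new functional on the same basis set, in electronic energy in the gas phase, the change from B3LYP-D3(BJ)/def2-SVP to PBE0-D3(BJ)/def2-SVP//B3LYP-D3(BJ)/def2-SVP raises the barrier, counted from the reactant at its lowest located minimum, by 6.0 kcal/mol. With a new functional and a new basis set, in electronic energy in the gas phase, the change from B3LYP-D3(BJ)/def2-SVP to ωB97X-D/6-311+G(d,p)//B3LYP-D3(BJ)/def2-SVP raises the barrier, counted from the reactant at its lowest located minimum, by 3.3 kcal/mol.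

Last comes the medium: two solvents enter, each through two continuum models. For the first solvent, going from the gas phase to a conductor-like polarizable continuum model of acetonitrile at B3LYP-D3(BJ)/def2-SVP, in electronic energy, lowers the barrier, counted from the reactant at its lowest located minimum, by 4.2 kcal/mol. With its second model, going from the gas phase to the SMD (solvation model based on density) continuum model of acetonitrile at B3LYP-D3(BJ)/def2-SVP, in electronic energy, lowers the barrier, counted from the reactant at its lowest located minimum, by 3.9 kcal/mol. For the other solvent, going from the gas phase to a conductor-like polarizable continuum model of toluene at B3LYP-D3(BJ)/def2-SVP, in electronic energy, lowers the barrier, counted from the reactant at its lowest located minimum, by 2.2 kcal/mol. With its second model, going from the gas phase to the SMD (solvation model based on density) continuum model of toluene at B3LYP-D3(BJ)/def2-SVP, in electronic energy, lowers the barrier, counted from the reactant at its lowest located minimum, by 1.9 kcal/mol.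

Where does the step lead? The path shows a 37.8 kcal/mol reaction energy in electronic energy between the minima at the two ends of the path at B3LYP-D3(BJ)/def2-SVP in the gas phase. It also shows a 44.1 kcal/mol reaction energy in electronic energy between the minima at the two ends of the path at ωB97M-V/def2-TZVP//B3LYP-D3(BJ)/def2-SVP in the gas phase.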